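Start with the bonds to be made and broken in `CC[C@@:3]1(c2c(F)c(F)c(F)c(F)c2F)[CH2:9][C:2](=O)[O:5]1>>CC[C:3](c1c(F)c(F)c(F)c(F)c1F)=[O:5].O=[C:2]=[CH2:9]`. C9-C3 and O5-C2 break; C9-C2 rises to a double bond, and C3-O5 rises to a double bond. As drawn, from left to right, this step is a [2+2] cycloreversion of a beta-lactone to a ketene and a carbonyl compound.

What do you have on the left? One molecule, built around a four-membered ring of C3, C9, C2 and O5. Walk round that ring with me. C3 is a ring carbon with four different neighbours: O5, C9, an ethyl group and a pentafluorophenyl ring. It is the one stereocentre of the molecule as drawn. C9 is a methylene group, with two hydrogens, bonded to C3 and to C2. C2 is a carbonyl carbon: it carries an oxygen by a double bond outside the ring, and it is bonded to C9 and to the ring oxygen O5. O5 links C2 to C3. Read along that path and you have an ester group closed into a ring.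

And the pentafluorophenyl ring? Five of its carbons bear fluorine, and the sixth is attached to C3. Its atoms carry no labels, and neither do those of the ethyl group: no bond in either changes.

What do you have on the right? Two molecules, and the four-membered ring is gone. C3 now bears a double bond to O5 and keeps the ethyl group and the pentafluorophenyl ring, which gives a ketone with no stereocentre. The other molecule is a ketene: C9 bears its two hydrogens and a double bond to C2, and C2 bears a second double bond, to its oxygen.

Gas phase, electronic energies, barriers from the reactant at its lowest located minimum; the geometries come from B3LYP-D3(BJ)/def2-SVP. From M06-2X/def2-TZVP to ωB97M-V/def2-TZVP this step's barrier goes from 55.9 kcal/mol to 56.4 kcal/mol: by +0.5 kcal/mol. Among the 161 steps of its class computed alike the median move is +0.7 kcal/mol; between +0.1 kcal/mol and +1.6 kcal/mol lie eight of ten: this step lies inside that span. What to allow for on a next step of this class computed alike: 0.9 kcal/mol around the barrier at M06-2X/def2-TZVP with the class's median added, as in eight of ten or more of these steps. Held against this step: the sum, 56.6 kcal/mol, lies 0.2 kcal/mol from the barrier at ωB97M-V/def2-TZVP, 56.4 kcal/mol: inside the allowance.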